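I start with what is drawn. The reactant is `C[N:4]([CH:8]=O)[C:3](=O)[NH2:6]`. N4 carries three groups: a methyl group, the formyl carbon C8, and the carbonyl carbon C3. C3 bears its own oxygen and the amino nitrogen N6. C8 bears an oxygen and a hydrogen. I see a chain running C8, N4, C3, N6.

The products are `C[N:4]=[C:3]=O` and `O=[CH:8][NH2:6]`. I compare the two sides. N6-C8 forms. N4-C8 breaks. C3-N6 breaks. The formyl group moves from one nitrogen to the other. The methyl group stays on N4, and N4 stays joined to C3. The new bond joins the two ends of the chain, so the reacting atoms make a ring of four.

What would one expect from this alone? The forecaster reasoned that the amino nitrogen should attack the formyl carbon as the driving event. It reasoned that N6-C8 should therefore change before N4-C8. The forecaster pictured a first stage of formyl transfer, and it expected a second stage in which the ring opens. The forecaster thought that the formyl group would be shared between the two nitrogens at the transition state, so it expected a central position. On the height, the forecaster argued that a four-center transfer should be costly, and it expected some relief from the departing cumulated fragment.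

Now I walk the path. I need conventions. On energies: unless something else is named, an energy here is an electronic energy at B3LYP-D3(BJ)/def2-SVP in the gas phase, and a barrier is counted from the minimum at the reactant end of the path. On bonding: by bond order is meant the Wiberg bond order in the IAO basis.

I look at the start of the stretch. Where do the two nitrogens stand relative to C8? The calculation gives a clear picture: 1% into the stretch of the path in which the bonds change, the electronic energy at B3LYP-D3(BJ)/def2-SVP in the gas phase stands at 12.5 kcal/mol above the minimum at the reactant end of the path; N6-C8 is 2.81 Å long (bond order 0.00), N4-C8 is 1.40 Å long (1.08), C3-N6 is 1.37 Å long (1.18).

Next I want the top of the path. There I look at the same three bonds. How is C8 held between N4 and N6, and what is left of the link from C3 to N6? According to the calculation, 69% into that stretch the energy stands at 56.0 kcal/mol; N6-C8 is 1.56 Å long (bond order 0.78), N4-C8 is 1.99 Å long (0.36), C3-N6 is 1.61 Å long (0.69).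

That point is the top. The climb comes out in the calculation as a 56.0 kcal/mol barrier in electronic energy above the minimum at the reactant end of the path at B3LYP-D3(BJ)/def2-SVP in the gas phase. On the same geometries the calculation also gives a 55.5 kcal/mol barrier in electronic energy above the minimum at the reactant end of the path at ωB97M-V/def2-TZVP//B3LYP-D3(BJ)/def2-SVP in the gas phase. On the height: the blind forecast of 40.0 kcal/mol for the barrier in electronic energy above the minimum at the reactant end of the path at B3LYP-D3(BJ)/def2-SVP in the gas phase came out 16.0 kcal/mol too low.

Now the sequence at C8. I have two bonds there, one old and one new. On their order: the blind forecast that N6-C8 would change before N4-C8 along the path does not hold: along the path N4-C8 and N6-C8 change together.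

What of the third bond? For the two bonds that break, the calculation finds that N4-C8 is further along than C3-N6 at the transition state.

Where does the top sit among the bond changes? On the position: the blind forecast that the transition state would be central holds: judged by how far the bond changes have come, the transition state is central.

One question is left. Is there a resting place anywhere between the reactant end and the product end? On the shape of the path: the forecast that the path would run in two stages holds: the path runs in two stages through a single transition state, with no minimum between them.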